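`C/[C:3](=[N:5]/[O:4]O)[C:1](N)=O`

C1-O4 has to form, and C1-C3 and O4-N5 have to break, in `C/[C:3](=[N:5]/[O:4]O)[C:1](N)=O>>C[C:3]#[N:5].N[C:1](=O)[O:4]O`. C3-N5 is a double bond in the reactant and a triple bond in `C[C:3]#[N:5]`. The reactant comes apart into two molecules: one keeps C3 and N5, the other holds C1 and O4. The methyl group stays on C3, the amino group and the carbonyl oxygen stay on C1, and the outer oxygen stays on O4.

At the saddle point the reacting atoms C1, C3, N5 and O4 form a ring of four atoms. That saddle point and the minima on both sides were optimised at B3LYP-D3(BJ)/def2-SVP in the gas phase. The levels B3LYP/def2-SVP and M06-2X/def2-TZVP are single points on those same structures. How high is the barrier at each of the three levels? And where do the two ends of the path stand relative to each other at each level?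

Barriers are counted from the minimum at the reactant end of the path; unless something else is named they are given in electronic energy, in the gas phase, at B3LYP-D3(BJ)/def2-SVP.

Take the shifts ahead of the barriers themselves. What does the dispersion term do to the barrier? At B3LYP-D3(BJ)/def2-SVP, in electronic energy, the D3(BJ) dispersion term moves the barrier, counted from the minimum at the reactant end of the path, by 0.1 kcal/mol, which counts as about the same.

Next comes the second single point. What does this level do to the barrier? Set against B3LYP-D3(BJ)/def2-SVP, M06-2X/def2-TZVP//B3LYP-D3(BJ)/def2-SVP raises the barrier, counted from the minimum at the reactant end of the path, by 9.1 kcal/mol, both in electronic energy in the gas phase.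

Now the barriers, in the same order of levels. The step from `C/C(=N/OO)C(N)=O` to `CC#N` and `NC(=O)OO` carries a barrier of 43.2 kcal/mol in electronic energy above the minimum at the reactant end of the path at B3LYP-D3(BJ)/def2-SVP in the gas phase. The first single point gives a barrier of 43.0 kcal/mol in electronic energy above the minimum at the reactant end of the path at B3LYP/def2-SVP//B3LYP-D3(BJ)/def2-SVP in the gas phase. The second single point comes to a barrier of 52.2 kcal/mol in electronic energy above the minimum at the reactant end of the path at M06-2X/def2-TZVP//B3LYP-D3(BJ)/def2-SVP in the gas phase.

What remains is the relation between the two ends of the path. The optimised structures themselves give a -42.9 kcal/mol reaction energy in electronic energy between the minima at the two ends of the path at B3LYP-D3(BJ)/def2-SVP in the gas phase. The first single point yields a -45.2 kcal/mol reaction energy in electronic energy between the minima at the two ends of the path at B3LYP/def2-SVP//B3LYP-D3(BJ)/def2-SVP in the gas phase. The second single point yields a -47.7 kcal/mol reaction energy in electronic energy between the minima at the two ends of the path at M06-2X/def2-TZVP//B3LYP-D3(BJ)/def2-SVP in the gas phase.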